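As drawn in `CCO[C:1](=[CH2:8])[CH2:3][O:4][C:6]#[N:2]>>CCO[C:1]([CH2:8][N:2]=[C:6]=[O:4])=[CH2:3]`, an ethoxy group sits on C1, the central carbon of the allyl unit, and a double bond joins C1 to the terminal methylene C8. On its other side C1 is bonded to the methylene C3, which bears O4; O4 carries C6, and a triple bond joins C6 to the terminal nitrogen N2. The reactant is a cyanate whose oxygen O4 stands on C3, with the ethoxy-bearing alkene next to that carbon. The ring of the transition state has six atoms: C8, C1, C3, O4, C6 and N2. In this step O4-C3 breaks and N2-C8 forms, joining the nitrogen end of the cyano group to the methylene C8. C3-C1 rises to a double bond and C1-C8 drops to a single bond. C6-O4 rises to a double bond, and N2-C6 drops to a double bond. The product is an isocyanate: C8 now bears N2, and C3 is the terminal methylene on C1.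

For this reaction's class there is a card (the numbers of one class's reactions, counted together), made from 34 reactions that we computed ourselves; as drawn, each is a [3,3]-sigmatropic rearrangement of an allylic cyanate or thiocyanate to an isocyanate or isothiocyanate; all of them start from an allyl cyanate. From member to member of the card the group on the middle allyl carbon of the cyanate changes; as drawn they differ in nothing else. Energies are electronic energies at ωB97M-V/def2-TZVP//B3LYP-D3(BJ)/def2-SVP in the gas phase; a barrier counts from the minimum at the reactant end of the path. The barriers on the card centre on a median of 20.0 kcal/mol and, for eight of ten, stay between 18.8 kcal/mol and 23.4 kcal/mol. The card checks itself: one member is left out and estimated by the median of the rest, and so each in turn; the mean miss is 1.3 kcal/mol, and for 79% of the members the estimate comes within two kcal/mol. Made without this reaction, the estimate is 20.0 kcal/mol. For this reaction the calculation gives a barrier of 23.4 kcal/mol. Among the card's barriers this one lies at the upper edge of the span that holds eight of ten, within 0.1 kcal/mol of that end. The estimate stands 3.4 kcal/mol too low, which is larger than the 1.3 kcal/mol that the card errs by on the mean. At the saddle point, eight of ten of the card's reactions show N2-C8 at 2.33 Å to 2.44 Å; estimate 2.41 Å, calculation 2.41 Å; eight of ten of the card's reactions show O4-C3 at 1.97 Å to 2.07 Å; estimate 2.02 Å, calculation 2.08 Å.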